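`[H]/N=[C:2](/N)[C:8](=C)/[N:5]=[N:7]/C`

On C2 sit two nitrogens, an imine nitrogen with one hydrogen and an amino group, and its third neighbour is C8; C8 carries a methylene end through a double bond and, through a single bond, the azo unit N5 and N7, with a methyl group on N7: `[H]/N=[C:2](/N)[C:8](=C)/[N:5]=[N:7]/C>>[H]/N=[C:2](/N)[N:7](C)[N:5]=[C:8]=C`. Steps of two public data sets, computed anew, with the same pattern of forming, breaking and order-changing bonds between the same elements make up its class.

The reactant is a neutral open chain. N5 has C8 and N7 as its two neighbours and carries no hydrogen. N7 has N5 and the methyl carbon as its neighbours. C8 has three neighbours, C2, N5 and the methylene carbon, and carries no hydrogen either. Along the chain, N7 lies two bonds away from C8, with N5 between them.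

C2 is the atom that changes partners. C2-C8 breaks and C2-N7 forms in the same step, and the unit made of C2 and its two nitrogens ends up on the other end of the azo unit. Two other bonds change order within the chain: N5-N7 drops to a single bond and C8-N5 rises to a double bond. At the saddle point the reacting atoms C2, C8, N5 and N7 form a ring of four atoms. The imine nitrogen, the amino group, the methyl group and the methylene end stay as they are, and every hydrogen stays on its atom.

The product is a neutral open-chain isomer of the reactant. C2 now bears three nitrogens, N7 bears three single bonds, to C2, N5 and the methyl carbon, and C8 bears two double bonds, to N5 and the methylene carbon, which makes a ketenimine unit.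

Both barriers are electronic energies in the gas phase, counted from the minimum at the reactant end of the path, on geometries from B3LYP-D3(BJ)/def2-SVP. +0.1 kcal/mol: by so much this step's barrier moves from M06-2X/def2-TZVP, 68.1 kcal/mol, to ωB97M-V/def2-TZVP, 68.2 kcal/mol. The class's own record, 30 steps computed alike: a median move of -0.2 kcal/mol, eight of ten from -0.7 kcal/mol to +0.5 kcal/mol: this step lies inside that span. Between M06-2X/def2-TZVP and ωB97M-V/def2-TZVP the class's median move is small, -0.2 kcal/mol: on a next step of this class computed alike it is the allowance that counts: 0.7 kcal/mol around the barrier at M06-2X/def2-TZVP with the median added, as in eight of ten or more of these steps. This step's own sum, 67.9 kcal/mol, misses its barrier at ωB97M-V/def2-TZVP by 0.3 kcal/mol: within the allowance; without the median added the miss is 0.1 kcal/mol; this step is itself among the 30 steps counted.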